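How high is the barrier when a ring nitrogen takes on a benzylic carbon and that carbon gives up its bromine? Let us put the step on the board: `C1C(=O)N(C)C(=O)[C@]21C(C)([C@H]1C[C@]34C(=O)N([C@@]1(C2)C[N:5]3CC[C@H]4C)C)C.c1cc(ccc1F)[CH2:1][Br:7]>>C[C@@H]1CC[N@+:5]2([CH2:1]c3ccc(F)cc3)C[C@@]34C[C@@]5(CC(=O)N(C)C5=O)C(C)(C)[C@H]3C[C@@]12C(=O)N4C.[Br-:7]`. What happens here is a substitution of halide by a tertiary amine.

We read two changes off the drawing: N5-C1 forms and C1-Br7 breaks. In the substrate, N5 is a ring atom bonded to three carbons, and one of those three carries no hydrogen and bears a carbonyl group. In the fluorobenzyl bromide, C1 is a methylene carbon with Br7 on one side and the fluorinated benzene ring on the other. On the right of the arrow, N5 has four carbons around it and a positive formal charge, and bromine stands apart as bromide.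

Three questions are open before we reach the energy. How close do N5 and C1 stand at the saddle point, and how long is C1-Br7 there? How much bond does each pair have in that picture? Which partner gives up charge?

Let us take the distances. On the left of the arrow we have C1-Br7 measuring 1.96 Å at the path's reactant end. The saddle point shows 2.00 Å for N5-C1 and 2.63 Å for C1-Br7 at the transition state, with N5-C1-Br7 at 156° in the transition structure. On the right of the arrow we have N5-C1 at 1.54 Å at the product end.

Now the bonding in the picture at the saddle point. Charges and Wiberg bond orders are those of GFN2-xTB. The saddle point has N5-C1 with a bond order of 0.36 at the saddle point, next to C1-Br7 with a bond order of 0.41. And the charge? The substrate has given up charge at the saddle point, and the fluorobenzyl bromide has taken up charge at the transition state.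

We come back to the question on the board, the height of the saddle point. The source of the structures and energies is a neural network potential, OrbMol v2. Barriers count from the partners' complex, in gas-phase electronic energy, if nothing else is said. In the calculation, this step has a barrier of 27.4 kcal/mol. One initial conformer lies behind the barrier. The potential was built to copy ωB97M-V in def2-TZVPD.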